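Three bonds to track in `C[C:6](C)(C1OCCO1)[C:9](=[O:7])[N-:2][Br:3]>>C[C:6](C)(C1OCCO1)[N:2]=[C:9]=[O:7].[Br-:3]`: C6-N2 forms, C6-C9 breaks, N2-Br3 breaks. That makes one new bond and two lost ones.

As drawn, from left to right, this step is a Hofmann rearrangement of an N-haloamide anion to an isocyanate and a halide ion.

Now the drawing, atom by atom. N2 carries the formal negative charge and is bonded to Br3 and to C9. C9 is the carbonyl carbon, double-bonded to O7. C6 is the neighbour of C9, and it also holds two methyl groups and one carbon of the acetal ring. That ring is five-membered, with two oxygens and three carbons. C6 bears no hydrogen. On the product side, N2 sits between C6 and C9, C9-N2 rises to a double bond, and Br3 has left as a free bromide ion. So C6 moves with all three of its substituents from C9 over to N2, a shift between neighbouring atoms. The methyl groups and the acetal ring keep their bonds as drawn.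

Open questions. Does Br3 leave to give a species with a minimum of its own, with C6 moving afterwards, or does everything happen in one pass? How far has each of the three bonds come at the saddle point? Where does the negative charge go on the way?

Going by the calculation, the path has a single stage. Its saddle point has a single imaginary frequency of 439i cm-1. The optimised structure there has 2.19 Å for C6-N2 and 1.83 Å for C6-C9 and 2.56 Å for N2-Br3 at the transition state. For comparison, the starting structure has C6-C9 measuring 1.57 Å at the reactant end of the path and N2-Br3 measuring 1.96 Å. At the other end of the path stands C6-N2 measuring 1.46 Å at the product end of the path.

How far along is each bond? Here, by bond order is meant the Wiberg bond order in the IAO basis, by charge the IAO charge, at B3LYP-D3(BJ)/ma-def2-SVP (with p functions on hydrogen). N2-Br3 stands at 65% of its change in bond order at the transition state, C6-C9 stands at 45% of its change in bond order, and C6-N2 stands at 23% of its change in bond order. The three forming and breaking bonds have made 45% of their change in bond order on average, and this is a central transition state. Along the path N2-Br3 changes before C6-N2, and along the path C6-N2 lags behind C6-C9. Around C9, the saddle point has a C9-N2 bond order of 1.80 at the transition state and a C9-O7 bond order of 1.59.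

Now the charge. Where does it end up as N2-Br3 opens? The leaving atom shows Br3 with a charge of -0.11 e at the reactant end of the path and Br3 with a charge of -0.70 e at the transition state. The atom it leaves shows N2 with a charge of -0.57 e at the reactant end of the path and N2 with a charge of -0.36 e at the transition state.

Last question: how high is the pass, and where does the step end? Unless something else is named, barriers are counted from the reactant at its lowest located minimum and given in electronic energy, in a conductor-like polarizable continuum model of water, at ωB97M-V/def2-TZVP//B3LYP-D3(BJ)/ma-def2-SVP (with p functions on hydrogen); the geometries were optimised in that medium too. The climb comes out as a 20.8 kcal/mol barrier at ωB97M-V/def2-TZVP//B3LYP-D3(BJ)/ma-def2-SVP (with p functions on hydrogen) in a conductor-like polarizable continuum model of water, in electronic energy, above the reactant at its lowest located minimum. Beyond the saddle point, the step ends with a -42.6 kcal/mol reaction energy at ωB97M-V/def2-TZVP//B3LYP-D3(BJ)/ma-def2-SVP (with p functions on hydrogen) in a conductor-like polarizable continuum model of water, in electronic energy, between the separate, relaxed molecules of the two sides.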